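For the step `C[C@H:7]([OH:8])[C@H:5](C)[OH:4]>>C[C@@H:7]([OH:4])[C@@H:5](C)[OH:8]`, what barrier do two kinds of calculation on one set of geometries give, where does this step stand among the steps of its class, and what is to be allowed for on a next step of that class?

The bonds to form are C5-O8 and C7-O4, and the bonds to break are C5-O4 and C7-O8. A class here gathers steps in which the same bonds change; in this step two carbon-oxygen bonds form and two carbon-oxygen bonds break; its fellow members are steps that start from one molecule, from two public data sets, recomputed here. The sorting looks at the changing bonds and at which of them share an atom, at nothing beyond in the molecule; the members hold up to 9 non-hydrogen atoms.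

The reactant is a diol on a chain of four carbon atoms, and it bears no formal charge. C5 and C7 are the two inner carbons of the chain, joined to each other by a single bond. Each of them carries one methyl group, one hydrogen and one hydroxyl group, and each is drawn as a stereocentre. O4 is the hydroxyl oxygen on C5, and O8 is the hydroxyl oxygen on C7. At the saddle point the reacting atoms form a ring of four atoms, in the order C5, O4, C7, O8. The product is again a diol: its new bonds give C5 the hydroxyl group of O8 and C7 the hydroxyl group of O4, and both carbons are drawn with the opposite stereo mark.

On geometries from B3LYP-D3(BJ)/def2-SVP throughout: electronic energies in the gas phase, with barriers from the minimum at the reactant end of the path. From B3LYP-D3(BJ)/def2-SVP to ωB97M-V/def2-TZVP this step's barrier goes from 85.8 kcal/mol to 86.1 kcal/mol: by +0.3 kcal/mol. Among the 127 steps of its class computed alike the median move is +3.4 kcal/mol; between +0.9 kcal/mol and +5.3 kcal/mol lie eight of ten: this step lies under the lower end of that span. What carries over to a next step computed alike is the barrier at B3LYP-D3(BJ)/def2-SVP plus the class's median, with an allowance of 2.5 kcal/mol, as an estimate of the barrier at ωB97M-V/def2-TZVP: in the class itself that held for eight of ten or more of the steps. For this step the sum of 85.8 kcal/mol and the median is 89.2 kcal/mol; the barrier at ωB97M-V/def2-TZVP is 86.1 kcal/mol, 3.1 kcal/mol away, outside the allowance; without the median the distance is 0.3 kcal/mol; here the barrier at B3LYP-D3(BJ)/def2-SVP taken as it is lies nearer than the sum. This step is itself among the 127 steps counted.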